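At the reactant end of the path the ring is whole, and that is where a chemist starts reading. The reaction as drawn is `Fc1c(F)c(F)c([C@@H:3]2[CH2:7][CH:4]=[N:1]2)c(F)c1F>>Fc1c(F)c(F)c(/[CH:3]=[N:1]\[CH:4]=[CH2:7])c(F)c1F`. As drawn, from left to right, this step is a four-electron ring opening of a 1-azetine. The starting material is a four-membered ring of three carbons and one nitrogen, and one ring carbon carries a benzene ring with five fluorines on it. Go round the ring by label. C3 holds that aryl group and one hydrogen, and it is bonded to N1 and to C7. C7 is the methylene carbon, and it is bonded to C4. C4 holds one hydrogen and shares the ring's only double bond with N1. Now read the drawn product the same way: the small ring is gone, and an open chain runs from the aryl group through C3, N1 and C4 to C7, the methylene carbon at the end of the chain.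

Four things have to happen to get there. C7-C3 breaks. N1-C3 rises to a double bond. C7-C4 rises to a double bond. C4-N1 drops to a single bond. Nothing new is joined here: apart from the break, each change sits on a pair of atoms that are bonded already in the ring.

That leaves plain questions. How high is the climb to open this ring? Where on the path does the transition state lie? In how many stages do the bonds change? And where does the open chain end up in energy against the ring?

Two conventions come ahead of any number. Barriers are counted from the minimum at the reactant end of the path; unless something else is named they are given in electronic energy, in the gas phase, at B3LYP-D3(BJ)/def2-SVP. The charges are IAO charges and the bond orders are of Wiberg's kind, in the IAO basis.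

The bond to watch is C7-C3, the ring bond that has to break. In the calculation, at 1% of the stretch of the path in which the bonds change the electronic energy at B3LYP-D3(BJ)/def2-SVP in the gas phase is 10.3 kcal/mol above the minimum at the reactant end of the path, with C7-C3 at 1.71 Å (bond order 0.92).

Now go to the top of the climb and ask where it stands on that stretch. The transition state lies at 47% of the stretch of the path in which the bonds change. Judged by how far the bond changes have come, the transition state is central. The climb to that saddle point comes out as a 35.6 kcal/mol barrier in electronic energy above the minimum at the reactant end of the path at B3LYP-D3(BJ)/def2-SVP in the gas phase. Beside it stands a 40.2 kcal/mol barrier in electronic energy above the minimum at the reactant end of the path at ωB97M-V/def2-TZVP//B3LYP-D3(BJ)/def2-SVP in the gas phase.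

And the bond that breaks: where does its change reach the midpoint? C7-C3 is half changed at 49% of the stretch of the path in which the bonds change. As for the number of stages, along the path the bonds change in one stage.

On the far side of the saddle point, look again at the ring bond between the aryl-bearing carbon and the methylene carbon. Further on, at 73% of the stretch of the path in which the bonds change the electronic energy at B3LYP-D3(BJ)/def2-SVP in the gas phase is 26.0 kcal/mol above the minimum at the reactant end of the path, with C7-C3 at 2.36 Å (bond order 0.24). At 73% of that stretch the path is not yet at its end: the energy there lies 32.7 kcal/mol above the minimum at the product end of the path. The step as drawn has a -6.7 kcal/mol reaction energy in electronic energy between the minima at the two ends of the path at B3LYP-D3(BJ)/def2-SVP in the gas phase.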